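Notes on this fork, for later. Start with what sits where in `O=C(c1cccc([C:9]#[N+:2][S-:4])c1)C(F)(F)F`: C9 carries the aryl ring, N2 stands in the middle of a three-atom chain with the formal plus charge, and S4 is the open end with the formal minus charge. The aryl ring bears a trifluoroacetyl group meta to C9. In the partner, `C[CH:5]=[CH2:8]`, C5 carries the methyl group and C8 is the methylene end.

The chain has two ends, C9 and S4, and the double bond has two ends, C5 and C8, which allows two pairings. Either pairing closes a five-membered ring. On the substituted carbon at sulfur path, C9-C8 and S4-C5 form, giving `C[C@@H:5]1[CH2:8][C:9](c2cccc(C(=O)C(F)(F)F)c2)=[N:2][S:4]1`. On the substituted carbon at carbon path, C9-C5 and S4-C8 form, giving `C[C@H:5]1[CH2:8][S:4][N:2]=[C:9]1c1cccc(C(=O)C(F)(F)F)c1`. In each case the double bond of propene drops to a single bond and the carbon-nitrogen triple bond ends up double. The methyl-bearing C5 thus ends up bonded to S4 on one path and to C9 on the other.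

From these structures the forecaster reasoned that the trifluoroacetyl group would leave the chain electron-poor. It thought that the empty orbital of the chain would be concentrated on C9 and that the filled orbital of propene would be largest on C8. Matching those large coefficients would pair C9 with C8. The forecaster argued that a methyl group on C5 would be forced toward the aryl ring if C5 met C9. It reasoned that the carbon-sulfur bond would be long and that a methyl group near sulfur would cost little there. The forecaster expected that the substituted carbon at sulfur path would have the lower barrier.

The level is ωB97M-V/def2-TZVP//B3LYP-D3(BJ)/def2-SVP in the gas phase and the energies are given in electronic energy, unless something else is named; a barrier is counted from the separated molecules. On the two barriers, the blind forecast that the substituted carbon at sulfur path would have the lower barrier does not hold: the barrier in electronic energy above the separated molecules at ωB97M-V/def2-TZVP//B3LYP-D3(BJ)/def2-SVP in the gas phase on the substituted carbon at sulfur path, 8.3 kcal/mol, and that on the substituted carbon at carbon path, 9.2 kcal/mol, are about the same.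

Geometry next, at the two saddle points. The calculation finds lengths of 2.26 Å for C9-C8 and 2.83 Å for S4-C5 at the transition state of the substituted carbon at sulfur path. For the other pairing the optimised structure has lengths of 2.29 Å for C9-C5 and 2.73 Å for S4-C8 at the transition state of the substituted carbon at carbon path.

For the gap between the barriers, the barrier in electronic energy above the separated molecules at ωB97M-V/def2-TZVP//B3LYP-D3(BJ)/def2-SVP in the gas phase of the substituted carbon at carbon path and that of the substituted carbon at sulfur path lie 0.9 kcal/mol apart, which counts as about the same. The substituted carbon at sulfur path and the substituted carbon at carbon path lie too close to name a winner.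

What sets the two saddle points apart? By bond order is meant the Wiberg bond order in the IAO basis, at B3LYP-D3(BJ)/def2-SVP. How far have the new bonds come on each path? The mean share of their change in bond order that the two forming bonds have made at the transition state of the substituted carbon at sulfur path, 25%, and that at the transition state of the substituted carbon at carbon path, 27%, are about the same. As for the position along the path, the transition state is early in both paths. Next question, the synchronicity of each saddle point. The synchronicity at the transition state of the substituted carbon at sulfur path, 0.90, is smaller than that at the transition state of the substituted carbon at carbon path, 0.97.

Then the products, two five-membered rings from the same starting molecules. The reaction energy in electronic energy between the separate, relaxed molecules of the two sides at ωB97M-V/def2-TZVP//B3LYP-D3(BJ)/def2-SVP in the gas phase on the substituted carbon at sulfur path, -55.3 kcal/mol, and that on the substituted carbon at carbon path, -54.6 kcal/mol, are about the same. One last look at the barriers, from the optimisation side: the barrier in electronic energy above the separated molecules at B3LYP-D3(BJ)/def2-SVP in the gas phase on the substituted carbon at carbon path, 4.8 kcal/mol, is higher than that on the substituted carbon at sulfur path, 3.6 kcal/mol.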